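The starting ring in `O=[C:2]1[CH2:3][C:8](C2CCC2)=[CH:1][CH2:6][O:5]1>>O=[C:2]=[O:5].C1CC([C:8](=[CH2:3])[CH:1]=[CH2:6])C1` carries one carbon branch, a cyclobutyl group, and that group stands on C8. C8 is also one end of the carbon-carbon double bond of the ring, the bond to C1, and C1 bears a single hydrogen. C3, bonded to C8, is a methylene, and C6, bonded to C1, is a methylene too. C2 is the carbonyl carbon of a cyclic ester group: it holds a doubly bonded oxygen outside the ring and, inside the ring, the oxygen O5. O5 is joined in turn to C6. Reading round the drawn ring gives C2, C3, C8, C1, C6 and O5, a six-membered ring of five carbons and one oxygen. C8 is the one ring atom with a carbon branch, and C3, C1 and C6 carry hydrogens alone beyond their ring bonds.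

As drawn, from left to right, this step is a retro-hetero-Diels-Alder loss of carbon dioxide from a 3,6-dihydro-2-pyranone to a diene.

Now the bonds, going round the ring. The ring comes open at two places: C3-C2 breaks, and C6-O5 breaks. Nothing new is joined between atoms that were apart, and every other change lies in a bond that is already there. O5-C2 rises to a double bond. C2 then holds two doubly bonded oxygens, O5 and the oxygen that stood outside the ring from the start, and this piece leaves as carbon dioxide, `O=C=O`. On the carbon side, C3-C8 rises to a double bond and C1-C6 rises to a double bond, while C8-C1 drops to a single bond. What stays behind is the diene `[CH2:6]=[CH:1][C:8](=[CH2:3])C1CCC1`, a chain of four carbons in the order C3, C8, C1, C6, with C3 and C6 as its methylene ends. The cyclobutyl group stays on C8, now an inner carbon of the diene, and its four-membered ring comes through as drawn with none of its bonds changed. C1 is the other inner carbon and keeps its one hydrogen. All six atoms of the drawn ring carry a bond that changes in this step. One molecule goes in and two come out.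

At B3LYP-D3(BJ)/def2-SVP in the gas phase: electronic energies, counted from the minimum at the reactant end of the path; a bond's progress is the share made of its change in Wiberg bond order between the path's two ends. 37.1 kcal/mol is the barrier, +0.4 kcal/mol the reaction energy. The saddle point in numbers: C3-C2 1.73 Å (bond order 0.65) and C6-O5 2.24 Å (bond order 0.26). The 409 steps of its class, computed alike, have a median of 53% for how far the two breaking bonds have come at the saddle point, and eight of ten lie between 50% and 56%; here it is 52% on the mean: this step lies inside that span. These steps split at their median reaction energy, -0.4 kcal/mol: the half with the lower reaction energies has its saddle points at a median of 53%, the other half at 54%: within a point of each other: in this class the two halves do not part; this step is of the half with the higher reaction energies. The 87 classes computed alike, cut in three by their median reaction energies: in the most downhill third (-107.9 kcal/mol to -31.5 kcal/mol) the classes' saddle points lie at a median of 27%, in the middle third at 39%, in the third at the uphill end (-9.5 kcal/mol to +39.7 kcal/mol) at 51%; this step's class, at -0.4 kcal/mol, is of the last third; for related steps textbooks know this direction, the more downhill the earlier the saddle point, as the Hammond postulate. Over the steps of this step's class the bond in C3-C2's place is the further along at the saddle point in 0 of every 100, the one in C6-O5's place in 100; in 0 the two are level or no call can be made; in this step C6-O5 is the further along. On a next step of this step's class allow for 3 points to either side of the class's median: eight of ten or more of its steps lie within that.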